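The bonds we have to make stand in `C[N:4]=[N+:2]=[N-:7].CC(C)[C:8](C)=[CH2:3]>>CC(C)[C@:8]1(C)[N:4](C)[N:2]=[N:7][CH2:3]1`: N4-C8 and N7-C3 are new. N4-N2 drops to a single bond, and C8-C3 likewise. The product carries a ring of five atoms, C8, N4, N2, N7 and C3, with a methyl group on N4 and, on C8, a methyl group and an isopropyl group. As drawn, from left to right, this step is a 1,3-dipolar cycloaddition of an azide to an alkene.

How high is the climb to the saddle point of this step? When we say "the barrier", which number do we mean? What moves when we change the kind of energy, and what moves when we change the level?

We need a convention to start from: here the level is ωB97M-V/def2-TZVP//B3LYP-D3(BJ)/def2-SVP in the gas phase, energies are told in electronic energy and a barrier is measured from the separated molecules, save where something else is named. Our opening entry on the board is a 19.8 kcal/mol barrier at ωB97M-V/def2-TZVP//B3LYP-D3(BJ)/def2-SVP in the gas phase, in electronic energy, above the separated molecules.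

Now the kinds of energy, one at a time. With zero-point energy included, the calculation has a 20.9 kcal/mol barrier at ωB97M-V/def2-TZVP//B3LYP-D3(BJ)/def2-SVP in the gas phase, in electronic energy with zero-point energy, above the separated molecules. Enthalpy comes next, and here we write a 20.2 kcal/mol barrier at ωB97M-V/def2-TZVP//B3LYP-D3(BJ)/def2-SVP in the gas phase, in enthalpy, above the separated molecules. For free energy we note a 34.1 kcal/mol barrier at ωB97M-V/def2-TZVP//B3LYP-D3(BJ)/def2-SVP in the gas phase, in free energy (harmonic, 1 atm), above the separated molecules. The treatment of low modes after Grimme places the entropy of each vibration between that of a harmonic oscillator and that of a free rotor, the softer the vibration the closer to the rotor, while zero-point energy and enthalpy stay harmonic. With that treatment in place, we write a 34.2 kcal/mol barrier at ωB97M-V/def2-TZVP//B3LYP-D3(BJ)/def2-SVP in the gas phase, in free energy (low modes after Grimme, 1 atm), above the separated molecules. Now the standard state: the harmonic count gives a 32.2 kcal/mol barrier at ωB97M-V/def2-TZVP//B3LYP-D3(BJ)/def2-SVP in the gas phase, in free energy (harmonic, 1 M), above the separated molecules. The low-mode count gives a 32.3 kcal/mol barrier at ωB97M-V/def2-TZVP//B3LYP-D3(BJ)/def2-SVP in the gas phase, in free energy (low modes after Grimme, 1 M), above the separated molecules.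

Next we hold the geometries still and change only the level. With the saddle point and the minima on both sides kept as optimised at B3LYP-D3(BJ)/def2-SVP, the barrier in electronic energy above the separated molecules in the gas phase comes to 13.5 kcal/mol at B3LYP-D3(BJ)/def2-SVP, 20.7 kcal/mol at B3LYP/6-31G(d), 18.8 kcal/mol at ωB97X-D/6-311+G(d,p), 21.9 kcal/mol at ωB97X-D/def2-TZVP and 19.8 kcal/mol at ωB97M-V/def2-TZVP. We mark the shifts on the board one by one, beginning here: from B3LYP-D3(BJ)/def2-SVP to B3LYP/6-31G(d)//B3LYP-D3(BJ)/def2-SVP the barrier, counted from the separated molecules, rises by 7.2 kcal/mol; both barriers are in electronic energy in the gas phase. Next on the board, from B3LYP-D3(BJ)/def2-SVP to ωB97X-D/6-311+G(d,p)//B3LYP-D3(BJ)/def2-SVP the barrier, counted from the separated molecules, rises by 5.3 kcal/mol; both barriers are in electronic energy in the gas phase. The third line says that from B3LYP-D3(BJ)/def2-SVP to ωB97X-D/def2-TZVP//B3LYP-D3(BJ)/def2-SVP the barrier, counted from the separated molecules, rises by 8.4 kcal/mol; both barriers are in electronic energy in the gas phase.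

Where does the step lead? We record a -23.6 kcal/mol reaction energy at B3LYP-D3(BJ)/def2-SVP in the gas phase, in electronic energy, between the minima at the two ends of the path. We also record a -28.0 kcal/mol reaction energy at ωB97M-V/def2-TZVP//B3LYP-D3(BJ)/def2-SVP in the gas phase, in electronic energy, between the minima at the two ends of the path.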